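`c1cc([C:2]2=[CH:10][C:8](=[O:5])[C:7](=[O:1])[O:9]2)co1`

Student: What does swapping the 3-furyl group on C2 for a difluoromethyl group do to the loss of carbon monoxide from this ring?

Tutor: Start with what stays the same. Both reactants carry the same five-membered ring of C2, C10, C8, C7 and O9, with O5 on C8 and O1 on C7. The 3-furyl member runs as `c1cc([C:2]2=[CH:10][C:8](=[O:5])[C:7](=[O:1])[O:9]2)co1>>c1cc([C:2]([CH:10]=[C:8]=[O:5])=[O:9])co1.[C-:7]#[O+:1]`, and the difluoromethyl member as `FC(F)[C:2]1=[CH:10][C:8](=[O:5])[C:7](=[O:1])[O:9]1>>FC(F)[C:2]([CH:10]=[C:8]=[O:5])=[O:9].[C-:7]#[O+:1]`. In each, O9-C7 and C7-C8 break, so C7 leaves with O1 as carbon monoxide. C7-O1 rises to a triple bond, O9-C2 rises to a double bond, C8-C10 rises to a double bond, and C10-C2 drops to a single bond, which leaves an open chain.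

The one difference is the group on C2. That atom keeps both its ring neighbours, and its bonds to them change order; one of those neighbours, O9, is an atom that loses a bond. Two things are open. How high is the barrier in each member? And how far has each breaking bond come at the transition state?

Energies are given in electronic energy at ωB97M-V/def2-TZVP//B3LYP-D3(BJ)/def2-SVP in the gas phase, unless something else is named, and a barrier is counted from the reactant at its lowest located minimum. In the calculation, going from the difluoromethyl member to the 3-furyl member raises the barrier in electronic energy above the reactant at its lowest located minimum at ωB97M-V/def2-TZVP//B3LYP-D3(BJ)/def2-SVP in the gas phase by 3.2 kcal/mol, from 24.6 kcal/mol to 27.8 kcal/mol.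

Now look inside each transition state. Bond orders are Wiberg bond orders in the IAO basis and charges are IAO charges, at B3LYP-D3(BJ)/def2-SVP. O9 is the neighbour of C2, and the bond to ask about is O9-C7. How far has it come, and what charge sits on C8? The two members are about the same in the share of its change in bond order that O9-C7 has made and the charge on C8, all at the transition state.

The other breaking bond is C7-C8. How far has it come? The share of its change in bond order that C7-C8 has made at the transition state of the difluoromethyl member, 53%, is smaller than that at the transition state of the 3-furyl member, 60%. Which of the two breaking bonds is further on within each member? At the transition state of the 3-furyl member, O9-C7 is further along than C7-C8, and O9-C7 is further along than C7-C8 at the transition state of the difluoromethyl member.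

O9 and C7 are the two ends of a breaking bond. What charge does each carry? The charge on O9 at the transition state of the 3-furyl member, -0.43 e, is more negative than that at the transition state of the difluoromethyl member, -0.40 e, and the charge on C7 at the transition state of the difluoromethyl member, 0.30 e, is more positive than that at the transition state of the 3-furyl member, 0.27 e.

Where on the path does the saddle point stand? The transition state is late in both members. And where does each step end, in energy? The reaction energy in electronic energy between the separate, relaxed molecules of the two sides at ωB97M-V/def2-TZVP//B3LYP-D3(BJ)/def2-SVP in the gas phase for the 3-furyl member, 14.6 kcal/mol, is higher than that for the difluoromethyl member, 9.9 kcal/mol.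

Finally, take the method of the geometries, where the barrier in electronic energy above the reactant at its lowest located minimum at B3LYP-D3(BJ)/def2-SVP in the gas phase for the difluoromethyl member, 23.9 kcal/mol, is lower than that for the 3-furyl member, 28.2 kcal/mol.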